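Nothing is taken on trust here, and the drawings come ahead of any claim. `C=[C:1]([O:8]O)/[C:4](C)=[CH:5]\N>>C=[C:1]=[C:4](C)[CH:5](N)[O:8]O` is the first reaction, and `C1O[CH2:12][C@H:2]2[O:3][C@@H:9]12>>C(O[CH:12]=[CH2:2])[CH:9]=[O:3]` is the second reaction.

Start with what goes into the first reaction, `C=[C:1]([O:8]O)/[C:4](C)=[CH:5]\N`. It is an open chain of four carbons with a methyl branch. An unlabelled methylene end is doubly bonded to C1. C1 carries a hydroperoxy group, attached through O8, and O8 in turn holds the second oxygen with its hydrogen. C1 is singly bonded to C4, C4 bears the methyl group, and C4 is doubly bonded to C5. C5 holds one hydrogen and an amino group. Checking the hydrogens one by one gives two on the methylene end, one on the hydroperoxy group, three on the methyl group, one on C5 and two on nitrogen: nine bonds to hydrogen.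

Now the product, `C=[C:1]=[C:4](C)[CH:5](N)[O:8]O`. O8 is found on C5 and is gone from C1. C5-O8 forms and C1-O8 breaks. C4-C5 drops to a single bond, and C1-C4 rises to a double bond. The methylene end keeps its double bond to C1, and C1 now has two double bonds, one on each side: an allene. C5 has become a saturated carbon with four different neighbours: C4, the amino nitrogen, O8 and its hydrogen. The oxygen-oxygen bond, the methyl group and all nine bonds to hydrogen appear on both sides of the arrow untouched. At the transition state the reacting atoms C1, C4, C5 and O8 form a ring of four: the hydroperoxy group passes from one end of the three-carbon unit C1, C4, C5 to the other.

The level is ωB97M-V/def2-TZVP on geometries from B3LYP-D3(BJ)/def2-SVP in the gas phase throughout; each barrier is counted from the minimum at the reactant end of the path. Temperature 298.15 K; zero-point and thermal terms from a frequency calculation at B3LYP-D3(BJ)/def2-SVP. From electronic energy to free energy, the first reaction's barrier in kcal/mol reads 62.6 (electronic energy), 60.1 (zero-point energy added), 60.3 (enthalpy), 59.4 (free energy, harmonic, 1 atm), 59.7 (free energy, low modes after Grimme, 1 M).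

The second reaction starts from `C1O[CH2:12][C@H:2]2[O:3][C@@H:9]12`. It is a bicycle built of two fused rings. The five-membered ring holds an unlabelled methylene group, an unlabelled ether oxygen, C12, C2 and C9. The three-membered ring is an epoxide made of C2, O3 and C9, and it shares the bond between C2 and C9 with the five-membered ring. C12 carries two hydrogens, one of them named H12; C2 and C9 carry one each, and the unlabelled methylene group two: six bonds to hydrogen. There is no nitrogen, no double bond and no hydroperoxy group.

The product is `C(O[CH:12]=[CH2:2])[CH:9]=[O:3]`. C12-H12 breaks and C2-H12 forms: H12 goes from one carbon to its neighbour. C2-C9 breaks and C2-O3 breaks, and with them C2 is cut off from both of its partners in the epoxide. C12-C2 rises to a double bond, and O3-C9 rises to a double bond. One bond forms and three break. Both rings are gone. What is left is an open chain: a vinyl group, C12 and C2, on the ether oxygen, then the methylene group, then an aldehyde group at C9 with O3 as its oxygen. C2, which began as a ring carbon with one hydrogen, ends as a terminal methylene carbon holding the former H12 beside its own hydrogen.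

For the second reaction, in kcal/mol: 63.0 in electronic energy, 58.6 with zero-point energy, 58.7 as an enthalpy, 58.5 as a free energy (harmonic, 1 atm), 58.5 as a free energy (low modes after Grimme, 1 M). From 1 atm to 1 M neither free-energy barrier moves: in each reaction one species becomes one saddle point. The low modes' treatment after Grimme moves the first reaction's barrier by about +0.2 and the second's by about 0.0 kcal/mol in the last step, apart from the standard state.

Now hold the two drawings next to each other. Both products hold a new carbon-carbon double bond, and in both an oxygen changes its attachment to carbon. The differences run through the whole drawing. The first reaction begins with an open chain and ends with one; the second begins with two rings and ends with none. The first molecule has nitrogen, a peroxide link and two double bonds at the start; the second has two ether-type oxygens and single bonds throughout. In the first a whole hydroperoxy group moves along the chain; in the second a single atom moves to the neighbouring carbon while a carbon-carbon bond and a carbon-oxygen bond of the epoxide give way. The first ends with an allene, the second with a vinyl ether and an aldehyde.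

Read off the bonds that change, in the second reaction a hydrogen is among the atoms whose bonds form or break, in the first reaction none is; both start from one molecule and end as one. For the hydrogen shift and the hydroperoxy shift, the calculation finds that adding zero-point energy moves the second reaction's barrier by -4.4 and the first reaction's by -2.5 kcal/mol: the second reaction's step is the lower by 1.9 kcal/mol. Nine bonds to hydrogen were counted in the open chain and six in the bicycle, and above 2,500 cm-1 the first reaction has nine modes in the reactant and nine at the saddle point, the second six and five; in both the first count equals the number of bonds to hydrogen atoms. C12-H12 breaks and C2-H12 forms in the second reaction, and by the calculation's count the modes above 2,500 cm-1 move the first reaction's barrier by -0.4 and the second's by -4.2 kcal/mol: the second reaction's part is the lower by 3.8 kcal/mol; all other modes together move the first's by -2.1 and the second's by -0.2 kcal/mol. With a hydrogen on the move in the second drawing and every hydrogen at rest in the first, as in 79 of 100 pairs of this kind, the reaction with a hydrogen among the atoms whose bonds form or break has the lower zero-point step. The modes above 2,500 cm-1 are the stretches of the bonds to hydrogen; in the second reaction the hydrogen whose bond breaks has no such stretch at the saddle point, and that stretch's zero-point energy comes off the barrier. For the hydroperoxy shift there is company to check against: among the 2,894 reactions from one molecule with no hydrogen among the atoms whose bonds form or break, whose changing bonds close a ring of four, the zero-point step has a median of -1.9 and its first and last tenth at -3.3 and -0.8 kcal/mol: the first reaction's, -2.5 kcal/mol, lies between these two tenths. The ring-opening hydrogen shift gets the same test: among the 830 reactions from one molecule, where a hydrogen goes from carbon to carbon, the zero-point step has a median of -3.7 and its first and last tenth at -5.2 and -2.7 kcal/mol: the second reaction's, -4.4 kcal/mol, lies between these two tenths. Hydroperoxy shift set against epoxide opening: in electronic energy the two barriers lie within 1.0 kcal/mol of each other; in free energy (low modes after Grimme, 1 M) the first reaction's is the higher by 1.2 kcal/mol.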